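In `C[N:7]=[C:6]=NC1CCCC1` a methyl group sits on N7, and the central carbon C6 stands between N7 and a second nitrogen, with a double bond to each. That second nitrogen, unlabelled in the drawing, carries a cyclopentyl group. The cyclopentyl ring has five carbon atoms and is joined to its nitrogen through one of them. C6 bears no hydrogen and no carbon group: the two nitrogens are its only neighbours. In `C[C:5](=[O:4])[OH:9]` a methyl group sits on C5, which also bears the carbonyl oxygen O4 and the hydroxyl oxygen O9, and H9 sits on O9. The product as drawn is `C[NH:7]/[C:6](=N/C1CCCC1)[O:4][C:5](C)=[O:9]`. As drawn, from left to right, this step is an addition of a carboxylic acid to a carbodiimide over a ring of six, giving the O-acylisourea.

Setting the two sides of the drawing against each other, two bonds form and one breaks. N7-H9 forms, C6-O4 forms, and O9-H9 breaks. H9 passes from O9 of the acid to N7 of the carbodiimide, the nitrogen with the methyl group. The oxygen that becomes bound to C6 is O4, the carbonyl oxygen of the acid, and O9 is the one that gives up its hydrogen. The drawn bond types change as well. C5-O9 rises to a double bond. O4-C5 drops to a single bond. N7-C6 drops to a single bond. The two oxygens of the acid therefore exchange their roles between the two sides of the drawing.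

The groups themselves stay where they are. In the product N7 carries its methyl group, the former H9 and C6. C6 carries N7, O4 and the nitrogen with the cyclopentyl group, and its double bond to that nitrogen is drawn on both sides. C5 keeps its methyl group and stands between O4 and O9. O4 now links C5 to C6. The drawing fixes the end points of the step and says nothing of the path between them. How far have these bonds come at the saddle point of this step?

A bond's progress is the share made of its change in Wiberg bond order from end to end of the path; the energies, electronic, in the gas phase, at B3LYP-D3(BJ)/def2-SVP, count from the complex of the two partners. This step's barrier is 15.2 kcal/mol and its reaction energy -3.4 kcal/mol. The saddle point in numbers: N7-H9 1.14 Å (bond order 0.59), C6-O4 2.12 Å (bond order 0.22) and O9-H9 1.40 Å (bond order 0.28). The 47 steps of its class, computed alike, have a median of 48% for how far the three forming and breaking bonds have come at the saddle point, and eight of ten lie between 43% and 51%; here it is 51% on the mean: this step lies at the upper edge of that span, within a point of its end. Up to a reaction energy of -5.9 kcal/mol, their median, these steps make up the more downhill half, with saddle points at a median of 47%; the other half at 50%: in this class the bonds have come less far at the saddle points of the more downhill steps; this step is of the less downhill half. Three classes computed alike, in the order of their median reaction energies, each with that median and with the median of how far the bonds have come at its saddle points: an allylboration of an aldehyde, 88 steps: -35.9 kcal/mol, 38%; a transfer of two hydrogens from formic acid to a carbonyl group, drawn as one step, 198 steps: -17.6 kcal/mol, 42%; this step's class, 47 steps: -5.9 kcal/mol, 48%. Within 5 points of the median of this step's class: there lie eight of ten or more of its steps, and so much a next step of the class has to allow for; less far the more downhill that next step is.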